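On seeing the structures, the forecaster thought of a double hydrogen transfer in which one molecule hands two hydrogens to the alkene across a ring of six reacting atoms. The drawn reaction is `C[CH:3]=[CH2:1].N[CH:5](O)[OH:8]>>N[C:5](O)=[O:8].C[CH2:3][CH3:1]`. To fix the names, partner A is `N[CH:5](O)[OH:8]`, which bears C5, H5, O8 and H8, and partner B is `[CH2:1]=[CH:3]C`, which bears C1 and C3.

Which bonds must change? H5-C5 breaks and C3-H5 forms, so one hydrogen passes from carbon to carbon. H8-O8 breaks and C1-H8 forms, so the other hydrogen passes from oxygen to carbon. C5-O8 rises to a double bond, and C3-C1 drops to a single bond.

What would the groups on C5 do? The forecaster reasoned that the amino group and the second hydroxyl group push electron density toward C5, and that this should make H5 more like a hydride. It reasoned that loosening the bond from C5 to this hydrogen should then cost less. The forecaster judged that the polarity on the alkene side would suit the transfer, since the methyl-bearing carbon should carry a partial positive charge with greater ease.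

How high would the climb be? The forecaster argued that two neutral closed-shell molecules with no metal would have to stretch several bonds at once. It therefore expected a high barrier, though one that should stay below that of a donor lacking such groups.

Where would the saddle point lie? The forecaster expected the step to release energy, and it thought that this alone would put the transition state before the midpoint. The forecaster reasoned that neither of the two hydrogen transfers would have gone a great way by that point. Its final guess was that the transition state would be central.

What does the geometry of the saddle point look like? The calculation gives lengths of 1.44 Å for C3-H5 and 1.39 Å for C1-H8 and 1.26 Å for H5-C5 and 1.21 Å for H8-O8 at the transition state. For reference, the same two breaking bonds start with H5-C5 at 1.11 Å at the reactant end of the path and H8-O8 at 0.97 Å. The motion across the saddle point has a single imaginary frequency of 1682i cm-1.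

How far have the bonds changed there? As a convention, bond orders are Wiberg bond orders in the IAO basis and charges are IAO charges, at B3LYP-D3(BJ)/def2-SVP. By this count the four forming and breaking bonds have made 42% of their change in bond order on average at the transition state. As for the hydrogen that leaves oxygen, at the transition state, H8-O8 and C1-H8 are about equally far along. On the course of the path, along the path the bonds change in one stage.

How high is the barrier? For the energies, what follows is electronic energy at ωB97M-V/def2-TZVP on geometries from B3LYP-D3(BJ)/def2-SVP in the gas phase wherever nothing else is named, with each barrier counted from the complex of the two partners. The calculation gives a 38.3 kcal/mol barrier in electronic energy above the complex of the two partners at ωB97M-V/def2-TZVP//B3LYP-D3(BJ)/def2-SVP in the gas phase. Beyond the saddle point it gives a reaction energy of -39.3 kcal/mol in electronic energy between the minima at the two ends of the path at ωB97M-V/def2-TZVP//B3LYP-D3(BJ)/def2-SVP in the gas phase.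

What does the climb consist of? In the calculation, the 43.3 kcal/mol of electronic energy to distort partner A, the 13.4 kcal/mol of electronic energy to distort partner B and the electronic interaction energy of -31.4 kcal/mol between them add up to the barrier of 25.3 kcal/mol in electronic energy above the separated molecules at B3LYP-D3(BJ)/def2-SVP in the gas phase.

Now the verdicts, item by item. On the barrier: the blind forecast of 34.0 kcal/mol for the barrier in electronic energy above the complex of the two partners at ωB97M-V/def2-TZVP//B3LYP-D3(BJ)/def2-SVP in the gas phase came out 4.3 kcal/mol too low. On the place of the saddle point: the blind forecast that the transition state would be central holds: the saddle point is central. On the bond that forms at C3: the blind forecast of 1.45 Å for C3-H5 at the transition state came out 0.01 Å too long, which counts as a hit. On the bond that breaks at O8: the forecast of 1.25 Å for H8-O8 came out 0.04 Å too long, which counts as a hit.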